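`C/[CH:1]=[N+:5](/C)[O-:4].O=C1OC[CH:7]=[CH:6]1>>C[C@H:1]1[N:5](C)[O:4][C@@H:7]2COC(=O)[C@H:6]12`

`CC/[CH:1]=[N+:5](/C)[O-:4].O=C1OC[CH:7]=[CH:6]1>>CC[C@H:1]1[N:5](C)[O:4][C@@H:7]2COC(=O)[C@H:6]12`

The pair shown is made of two reactions of a single class: each time, from left to right as drawn, a 1,3-dipolar cycloaddition of a nitrone to an alkene.

The single change between the two drawings is the group on C1: a methyl group in the methyl member, an ethyl group in the ethyl member. On the left-hand side of each reaction stand two separate molecules: the nitrone, with C1 double-bonded to N5 and O4 attached to N5, and a five-membered unsaturated lactone, whose ring holds the C6-C7 double bond. N5 carries a formal positive charge there and O4 a formal negative one. On the right-hand side stands one molecule with two rings that share C6 and C7. Two bonds are new: C1-C6 and O4-C7. They close a five-membered ring made of C1, N5, O4, C7 and C6. C1-N5 drops to a single bond, and C6-C7 drops to a single bond. The formal charges on N5 and O4 are gone. C1, C6 and C7 are each drawn with a defined configuration on the right-hand side. The changed group stands directly on C1 on both sides, so it sits on an atom whose bonds change. On the right-hand side that atom is a ring member, bonded to N5 and C6.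

The four reaction energies are electronic energies, computed for the gas phase; structures are not part of the comparison: reactants and products are those optimised at B3LYP-D3(BJ)/def2-SVP for both levels; either member's reaction energy is a difference between the separate, relaxed molecules of the two sides: right-hand side less left-hand side; reaction energies are ranked with their signs, the more negative being the lower, and not ranked at 1.0 kcal/mol or less apart.

At B3LYP/def2-SVP the methyl member shows a reaction energy of -21.4 kcal/mol, the ethyl member one of -20.0 kcal/mol; the methyl member's reaction energy is the lower of the two, by 1.4 kcal/mol.

The methyl member has a reaction energy of -28.2 kcal/mol at B3LYP-D3(BJ)/def2-SVP, the ethyl member one of -28.4 kcal/mol: too close to call, the difference being 0.2 kcal/mol.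

On paper, the ethyl member's reaction forwards and the methyl member's backwards add up to an exchange, whose energy is the ethyl member's reaction energy less the methyl member's.

The methyl member's reaction energy shifts by -6.8 kcal/mol between B3LYP/def2-SVP and B3LYP-D3(BJ)/def2-SVP; the ethyl member's shifts by -8.4 kcal/mol; the difference between the two changes by 1.6 kcal/mol, from +1.4 kcal/mol to -0.2 kcal/mol.

For this class the count runs over 542 pairs, which draw on 654 reactions: the median shift of a reaction energy is 7.2 kcal/mol in size, the median change of a difference 0.6 kcal/mol; eight in ten differences change by 1.2 kcal/mol or less; ranking is possible at B3LYP/def2-SVP for 382 pairs: at B3LYP-D3(BJ)/def2-SVP the ranking comes out the same in 344, opposite in 2, too close to call in 36; this pair was itself counted for the class.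

In the case of one more pair from this class, the difference at B3LYP/def2-SVP serves as the estimate at B3LYP-D3(BJ)/def2-SVP, to within 1.2 kcal/mol eight times out of ten; of the 382 ranked pairs the ranking survives in 344; a difference changes by 0.6 kcal/mol in the median, a reaction energy on its own shifts by 7.2 kcal/mol: at least twice as much; the counts compare one setting with the other and give no verdict on either level.

In this pair the difference changes by 1.6 kcal/mol, outside the rule's 1.2 kcal/mol; and a ranking is possible at B3LYP/def2-SVP (the methyl member lower) but not at B3LYP-D3(BJ)/def2-SVP.

How often such an estimate holds was counted on some computed cases of the class; for further cases it may hold less often.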